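Two bonds have to be made in `CC(=O)[C:7](C)=[N+:2]=[N-:6].FC(F)[C:1]#[CH:8]>>CC(=O)[C@:7]1(C)[N:2]=[N:6][CH:8]=[C:1]1C(F)F`: C7-C1 forms between the carbon end of the diazo group and the substituted alkyne carbon, and N6-C8 forms between the terminal nitrogen and the alkyne carbon that carries hydrogen. In the same step C7-N2 drops to a single bond and C1-C8 drops to a double bond. One molecule is a diazo ketone: C7 is double-bonded to N2, which is drawn with a positive formal charge, and N2 is double-bonded to N6, which is drawn with a negative formal charge. C7 carries a methyl group and an acetyl group, and the carbonyl carbon of the acetyl group is bonded directly to C7. The other molecule is a terminal alkyne: C1 carries a difluoromethyl group and C8 carries a hydrogen atom. The product contains a new five-membered ring made up of C7, N2, N6, C8 and C1, and the formal charges drawn on N2 and N6 are gone. C7 now has four single bonds, and it is a saturated ring carbon.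

A card (the numbers of one class's reactions, counted together) of this reaction's class rests on 44 reactions that we have computed ourselves; each is, as drawn, a 1,3-dipolar cycloaddition of a diazo compound to an alkyne; these reactions all pair a diazo compound with a terminal alkyne; the card takes, of each reaction, the path that bonds the substituted carbon of the alkyne to the carbon end of the dipole. Energies are electronic energies at ωB97M-V/def2-TZVP//B3LYP-D3(BJ)/def2-SVP in the gas phase; a barrier counts from the separated molecules. With 15.3 kcal/mol as their median, eight of ten of the card's barriers fall between 12.3 kcal/mol and 18.8 kcal/mol. On its own members, one left out at a time, the card's estimate errs by 2.6 kcal/mol on the mean and stays within two kcal/mol for 55% of them. This reaction's own estimate, made without it, is 15.6 kcal/mol. Calculated, this reaction's barrier is 13.8 kcal/mol. Against the card's middle eight tenths this barrier lies inside the span. The estimate came out 1.8 kcal/mol too high, a miss smaller than the card's mean error of 2.6 kcal/mol. At the saddle point, in eight of ten of the card's reactions C7-C1 measures between 2.24 Å and 2.34 Å; the card's estimate is 2.27 Å, the calculated length 2.29 Å; in eight of ten of the card's reactions N6-C8 measures between 2.12 Å and 2.33 Å; the card's estimate is 2.30 Å, the calculated length 2.20 Å.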